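Which bonds have to be made and broken here, atom label by atom label? You can read them off the reaction as drawn: `C[S@:5](=[O:8])[CH2:6][CH2:9]C(=O)c1ccccc1>>C[S:5][OH:8].O=C(c1ccccc1)[CH:9]=[CH2:6]`. As drawn, from left to right, this step is a sulfoxide syn elimination. On the product side you find one new bond, H9-O8, and two bonds are gone, H9-C9 and C6-S5. H9 passes from C9 to O8. C9-C6 rises to a double bond. What is the molecule on the left? It is a sulfoxide: S5 carries a methyl group, is doubly bonded to O8 and is bonded to C6, and the drawing gives S5 a defined configuration. What sits at the two carbons? C6 is a methylene group, joined to S5 and to C9. C9 is a methylene group as well, with H9 as one of its two hydrogens, and it also bears a carbonyl carbon, which carries a phenyl ring. And what do you have on the right? You have two separate molecules. One holds S5, with its methyl group and a single bond to O8, and O8 now bears the former H9. The other is a ketone: the carbonyl carbon with its phenyl ring stands on C9, C9 bears one hydrogen, and C6 is a methylene end.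

Each reaction energy is taken between the separate, relaxed molecules of the two sides; the geometries come from B3LYP-D3(BJ)/def2-SVP and stay the same at both levels; electronic energies in the gas phase are used throughout. For this step the calculation gives a reaction energy of 13.9 kcal/mol at B3LYP-D3(BJ)/def2-SVP and of 21.0 kcal/mol at ωB97M-V/def2-TZVP, a shift of +7.1 kcal/mol. Over 87 counted steps of this class, the same change of level shifts the reaction energy by +6.2 kcal/mol in the median, by +4.6 kcal/mol to +7.3 kcal/mol in eight of ten; among those counted, this step lies inside that span. Given a further step of the class, add 6.2 kcal/mol to the value at B3LYP-D3(BJ)/def2-SVP, and the result estimates its reaction energy at ωB97M-V/def2-TZVP, with a margin of 1.6 kcal/mol, as far as that span reaches from the median; what the margin covers is the shift's spread among the counted steps, not the error of either level. On this step: 13.9 kcal/mol plus 6.2 kcal/mol gives 20.1 kcal/mol, against 21.0 kcal/mol at ωB97M-V/def2-TZVP, a gap of 0.9 kcal/mol, inside the margin.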